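At the reactant end of the path, with every bond still as drawn, the molecule is the left side of `COC(=O)[C:9](=[O:5])[CH2:6][SiH:4](C)C>>COC(=O)[C:9]([O:5][SiH:4](C)C)=[CH2:6]`. As drawn, from left to right, this step is a 1,3-shift of a silyl group from carbon to oxygen.

Read along its chain, the reactant is a methyl ester whose carbonyl carbon is joined directly to a ketone carbon, C9. C9 carries a double bond to O5 and a single bond to the methylene carbon C6. C6 holds two hydrogens and is also bonded to Si4. Si4 bears one hydrogen and two methyl groups, and its fourth bond is the one to C6. The molecule is neutral, carries no formal charges and contains no ring.

On the right side of the reaction, the same atoms are connected differently. Si4 is now bonded to O5, and it still has its hydrogen and its two methyl groups. O5 forms a bridge between Si4 and C9. C6 is a terminal methylene carbon with two hydrogens, doubly bonded to C9. The product is a silyl enol ether, and the ester group stands on the alkene carbon that bears the oxygen.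

The account of the step can be read off these two structures. Si4-O5 forms. Si4-C6 breaks. Silicon thus exchanges a carbon partner for an oxygen partner, and its other three substituents stay in place. C6-C9 rises to a double bond. C9-O5 drops to a single bond.

The groups at the reacting atoms are the same on both sides. The ester group stands on C9, directly next to both O5 and C6. The two methyl groups and the hydrogen stand on Si4. The two hydrogens stand on C6. O5 carries no group of its own beyond its bonds within the reacting atoms. The carbonyl and the methoxy group of the ester are drawn alike in reactant and product, and no bond of theirs is drawn as forming or breaking.

A bond's progress is the share made of its change in Wiberg bond order from end to end of the path; the energies, electronic, in the gas phase, at B3LYP-D3(BJ)/def2-SVP, count from the minimum at the reactant end of the path. 36.3 kcal/mol up to the saddle point, -10.4 kcal/mol from end to end of the path. The saddle point in numbers: Si4-O5 2.01 Å (bond order 0.40) and Si4-C6 2.28 Å (bond order 0.37). The 171 steps of its class, computed alike, have a median of 54% for how far the two forming and breaking bonds have come at the saddle point, and eight of ten lie between 52% and 55%; here it is 53% on the mean: this step lies at the lower edge of that span, within a point of its end. Cut in two at their median reaction energy, -7.8 kcal/mol, these steps part so: the more downhill half has its saddle points at a median of 53%, the other half at 55%: in this class the bonds have come less far at the saddle points of the more downhill steps; this step is of the more downhill half. From class to class: of the 167 classes computed alike, the third whose median reaction energies are the most downhill (-107.9 kcal/mol to -35.0 kcal/mol) has its classes' saddle points at a median of 26%, the middle third 39%, the third at the uphill end (-7.8 kcal/mol to +38.4 kcal/mol) 51%; this step's class, at -7.8 kcal/mol, is of the last third; for related steps textbooks know this direction, the more downhill the earlier the saddle point, as the Hammond postulate. In this step's class the bonds have come within 2 points of the class's median in eight of ten or more of the steps: so much to allow for on a next step of the class; less far the more downhill that next step is.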